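`[cH:8]1ccc[c:2]([c:11]1-[c:6]1[n:4]ccc[c:3]1[CH3:1])[O:9][CH2:10]C1=NCC[NH:7]1`

A: A pyridine ring and a benzene ring, joined by a single bond from C6 to C11. The pyridine ring bears a methyl group on C3, and the benzene ring bears an ether chain on C2, which runs through O9 and the methylene carbon C10 to an imidazoline ring whose ring nitrogen carries H7. `[cH:8]1ccc[c:2]([c:11]1-[c:6]1[n:4]ccc[c:3]1[CH3:1])[O:9][CH2:10]C1=NCC[NH:7]1`

B: Which part of this drawing moves?

A: The bond C6-C11 is the moving part. The step is the passage of two joined aromatic rings through a common plane.

B: Which method supplied the energies and structures?

A: OrbMol v2 (a neural network potential) provided both energies and geometries.

B: What flanks the moving bond, and what meets what?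

A: Of the four atoms beside the axis, C2 bears an ether oxygen, C8 bears a hydrogen, C3 bears a methyl group and N4 is bare. Going through the plane brings C3 past C8 and N4 past C2.

B: Given only the drawing, the forecaster took the methyl group sliding by H8 as the main cost, a clash like that in a singly ortho-methylated biaryl. N4 had no hydrogen, the forecaster reasoned, which made that side sterically easy, although its lone pair would meet those of O9 and add some repulsion. Splaying ring angles and a stretching inter-ring bond were thought likely to relieve part of that cost. The forecaster then pictured H7 reaching back to N4 or to the face of the pyridine ring, folding the chain across the twisted biaryl and stabilising the starting minimum. Flattening was expected to strain or break that contact, even with the chain partly following, and to add a little to the barrier. The forecaster therefore settled on a starting twist wider than that of an unhindered biaryl, with a barrier built up from these costs.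

A: Numbers mean gas-phase electronic energy, measured from the starting minimum, if nothing else is said. The search ended at a saddle point 16.4 kcal/mol above the start in electronic energy. The path was traced from one starting conformer.

B: What became of the forecast barrier?

A: The guess for the barrier in electronic energy, 11.0 kcal/mol, ended up 5.4 kcal/mol too low. The thermal treatment gives 17.5 kcal/mol as the free energy of activation at 298 K (low modes treated after Grimme). The step ends 4.0 kcal/mol above its start in electronic energy. In free energy at 298 K, end minus start is 3.2 kcal/mol. The profile also yields 12.4 kcal/mol in electronic energy for the reverse step.

B: What did the geometry do along the path?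

A: In the first minimum the twist about C6-C11 is about 65°, at the transition state 4°, in the second minimum about 75°. For the twist at the start the forecast was 60°, about 5° too narrow. The torsion angle C3-C6-C11-C2 measures -175° at the saddle. C6-C11 moves from 1.49 Å in the first minimum to 1.51 Å at the transition state and to 1.49 Å in the second minimum. In the first minimum the angle C6-C11-C8 is 121°, at the saddle point 121°, in the second minimum 120°.

B: What happens at the contacts between the rings?

A: Where C3 passes C8, H1···H8 closes to 1.93 Å at the transition state. Where N4 passes C2, the nearest approach is N4···O9 at 2.59 Å.

B: What does the ether chain do meanwhile?

A: At the transition state the distance H7···N4 stands at 2.2 Å; it is 2.1 Å in the first minimum and 5.6 Å in the second minimum. A turn about C2-O9 comes with the motion.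

B: What level stands behind those energies?

A: The potential approximates ωB97M-V with def2-TZVPD.

B: Which passage did the calculation cover?

A: Only this passage was computed, not the one that brings C3 past C2.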